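Could you tell me what "the barrier" of a reaction actually means, when one saddle point seems to come with several numbers?

Let us take a real step and start from its structures: `CO[c:5]1nc[cH:4][n:9][n:8]1.Brc1ccc(C[C:3]#[CH:6])cc1>>CO[c:5]1nc[cH:4][cH:6][c:3]1Cc1ccc(Br)cc1.[N:9]#[N:8]`. Here C5-C3 forms and C4-C6 forms, while C5-N8 breaks and N9-C4 breaks. C5 carries the methoxy group, C3 carries the bromophenylmethyl group, and C6 is the alkyne carbon that bears a hydrogen. In the six-membered ring of the product, C3 and C6 stand where N8 and N9 stood, and N8 and N9 leave as dinitrogen.

The step drawn here, read from left to right, is a Diels-Alder reaction of a triazine or pyridazine with an alkyne in which dinitrogen leaves in the same kinetic step. From the saddle point the path followed at this level leads down to the aromatic ring and dinitrogen and passes the bicyclic adduct's geometry without stopping at a minimum.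

So there is one climb to ask about. How high is it? How does its height depend on the kind of energy? And how does it depend on the level of theory?

We need a convention for the first number: unless the sentence names something else, read every energy as electronic energy at ωB97M-V/def2-TZVP on geometries from B3LYP-D3(BJ)/def2-SVP in the gas phase and every barrier as measured from the separated molecules. Read that way, the step has a barrier of 24.3 kcal/mol in electronic energy above the separated molecules at ωB97M-V/def2-TZVP//B3LYP-D3(BJ)/def2-SVP in the gas phase.

Start from that bare electronic energy and walk through the kinds of energy, one at a time. Next on the ladder stands a barrier of 25.1 kcal/mol in electronic energy with zero-point energy above the separated molecules at ωB97M-V/def2-TZVP//B3LYP-D3(BJ)/def2-SVP in the gas phase. Enthalpy brings a barrier of 24.5 kcal/mol in enthalpy above the separated molecules at ωB97M-V/def2-TZVP//B3LYP-D3(BJ)/def2-SVP in the gas phase.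

The free energy of activation is the difference in free energy between the transition state and the reactants in their standard state, the quantity that enters a rate constant.

The calculation arrives at a barrier of 39.3 kcal/mol in free energy (harmonic, 1 atm) above the separated molecules at ωB97M-V/def2-TZVP//B3LYP-D3(BJ)/def2-SVP in the gas phase. The treatment of the low modes brings a barrier of 40.0 kcal/mol in free energy (low modes after Grimme, 1 atm) above the separated molecules at ωB97M-V/def2-TZVP//B3LYP-D3(BJ)/def2-SVP in the gas phase. The standard state comes last, and the harmonic treatment now yields a barrier of 37.4 kcal/mol in free energy (harmonic, 1 M) above the separated molecules at ωB97M-V/def2-TZVP//B3LYP-D3(BJ)/def2-SVP in the gas phase. With the low modes treated as well, the step has a barrier of 38.1 kcal/mol in free energy (low modes after Grimme, 1 M) above the separated molecules at ωB97M-V/def2-TZVP//B3LYP-D3(BJ)/def2-SVP in the gas phase.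

Now keep the geometries and vary the level. With the saddle point and the minima on both sides kept as optimised at B3LYP-D3(BJ)/def2-SVP, the barrier in electronic energy above the separated molecules in the gas phase comes to 19.7 kcal/mol at B3LYP-D3(BJ)/def2-SVP, 24.9 kcal/mol at M06-2X/def2-TZVP, 20.2 kcal/mol at PBE0-D3(BJ)/def2-TZVP, 22.8 kcal/mol at ωB97X-D/def2-SVP and 24.3 kcal/mol at ωB97M-V/def2-TZVP. Take the level of the geometries as the reference: from B3LYP-D3(BJ)/def2-SVP to PBE0-D3(BJ)/def2-TZVP//B3LYP-D3(BJ)/def2-SVP the barrier, counted from the separated molecules, moves by 0.5 kcal/mol: the two values count as about the same; both barriers are in electronic energy in the gas phase. With the same reference, from B3LYP-D3(BJ)/def2-SVP to ωB97X-D/def2-SVP//B3LYP-D3(BJ)/def2-SVP the barrier, counted from the separated molecules, rises by 3.1 kcal/mol; both barriers are in electronic energy in the gas phase. The third comparison runs the same way: from B3LYP-D3(BJ)/def2-SVP to M06-2X/def2-TZVP//B3LYP-D3(BJ)/def2-SVP the barrier, counted from the separated molecules, rises by 5.2 kcal/mol; both barriers are in electronic energy in the gas phase.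

Where does the step lead?

The step has a -96.0 kcal/mol reaction energy in electronic energy between the minima at the two ends of the path at ωB97M-V/def2-TZVP//B3LYP-D3(BJ)/def2-SVP in the gas phase. The path also has a -93.5 kcal/mol reaction energy in electronic energy between the minima at the two ends of the path at B3LYP-D3(BJ)/def2-SVP in the gas phase.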